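`C=[C:2]([N:9]=[C:5](N)N)[NH:1]N`

Four atoms make the ring where everything happens: N1, C2, N9, C5. I start from `C=[C:2]([N:9]=[C:5](N)N)[NH:1]N`. C2 carries a terminal methylene group, the hydrazine nitrogen N1, and the imine nitrogen N9. N9 is double-bonded to C5, and C5 holds two amino groups. The product is `C=[C:2]=[N:9][C:5](N)(N)[NH:1]N`.

I walk the ring. N1-C5 forms. N1-C2 breaks. The hydrazino group therefore moves from C2 to C5, across N9. C5-N9 drops to a single bond. C2-N9 rises to a double bond. C5 ends with four single bonds, all to nitrogen. C2 ends with two double bonds, one to the methylene carbon and one to N9. At the saddle point the reacting atoms form a ring of four atoms. I commit to that picture and move on.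

The saddle point and the minima on both sides of it were optimised at B3LYP-D3(BJ)/def2-SVP. Every other level is a single point on those geometries.

What is open? How high is the barrier? How much does the number move when the level changes? What does the dispersion term do to it? And what does the reaction energy come to at each level?

I need a convention before any energy: barriers are counted from the minimum at the reactant end of the path; unless something else is named they are given in electronic energy, in the gas phase, at B3LYP-D3(BJ)/def2-SVP.

Barriers now, one level after another. The calculation gives a 62.7 kcal/mol barrier in electronic energy above the minimum at the reactant end of the path at B3LYP-D3(BJ)/def2-SVP in the gas phase. With the dispersion term left out, the calculation gives a 63.0 kcal/mol barrier in electronic energy above the minimum at the reactant end of the path at B3LYP/def2-SVP//B3LYP-D3(BJ)/def2-SVP in the gas phase. Next comes a 62.0 kcal/mol barrier in electronic energy above the minimum at the reactant end of the path at M06-2X/def2-TZVP//B3LYP-D3(BJ)/def2-SVP in the gas phase. The fourth level gives a 59.7 kcal/mol barrier in electronic energy above the minimum at the reactant end of the path at ωB97M-V/def2-TZVP//B3LYP-D3(BJ)/def2-SVP in the gas phase.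

Now the reaction energies, in the same order. The calculation gives a reaction energy in electronic energy between the minima at the two ends of the path at B3LYP-D3(BJ)/def2-SVP in the gas phase that comes to 30.1 kcal/mol. Then comes a reaction energy in electronic energy between the minima at the two ends of the path at B3LYP/def2-SVP//B3LYP-D3(BJ)/def2-SVP in the gas phase that comes to 29.3 kcal/mol. The third level gives a reaction energy in electronic energy between the minima at the two ends of the path at M06-2X/def2-TZVP//B3LYP-D3(BJ)/def2-SVP in the gas phase that comes to 25.1 kcal/mol. The fourth gives a reaction energy in electronic energy between the minima at the two ends of the path at ωB97M-V/def2-TZVP//B3LYP-D3(BJ)/def2-SVP in the gas phase that comes to 24.8 kcal/mol.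

Now the shifts of the barrier. As for dispersion, at B3LYP-D3(BJ)/def2-SVP, in electronic energy, the D3(BJ) dispersion term moves the barrier, counted from the minimum at the reactant end of the path, by 0.3 kcal/mol, which counts as about the same. In electronic energy in the gas phase, the change from B3LYP-D3(BJ)/def2-SVP to M06-2X/def2-TZVP//B3LYP-D3(BJ)/def2-SVP moves the barrier, counted from the minimum at the reactant end of the path, by 0.7 kcal/mol, which counts as about the same. In electronic energy in the gas phase, the change from B3LYP-D3(BJ)/def2-SVP to ωB97M-V/def2-TZVP//B3LYP-D3(BJ)/def2-SVP lowers the barrier, counted from the minimum at the reactant end of the path, by 3.0 kcal/mol.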